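Start with what is drawn: `O=[N+]([O-])c1ccc([N:5]=[N+:8]=[N-:7])cc1.N#CC[CH:1]=[CH2:9]>>N#CC[C@H:1]1[N:5](c2ccc([N+](=O)[O-])cc2)[N:8]=[N:7][CH2:9]1`. What sits on the reacting atoms? N5 carries a benzene ring with a nitro group para to it. N8 is the central azide nitrogen, and N7 is the terminal one, with no substituent. At the alkene, C1 carries a methylene group that bears the cyano group, while C9 is a bare methylene end. Two bonds form, N5-C1 and N7-C9. C1-C9 drops to a single bond, and so does N5-N8. The product has a five-membered ring. The step drawn here, read from left to right, is a 1,3-dipolar cycloaddition of an azide to an alkene.

How high is the barrier to this change? A sceptic first asks what that height refers to: which kind of energy, and counted from where? Unless the sentence names something else, read every energy as electronic energy at ωB97M-V/def2-TZVP on geometries from B3LYP-D3(BJ)/def2-SVP in the gas phase and every barrier as measured from the separated molecules. On that footing the step has an 18.5 kcal/mol barrier above the separated molecules, in electronic energy at ωB97M-V/def2-TZVP//B3LYP-D3(BJ)/def2-SVP in the gas phase.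

Is that the only height to consider? The first term to check is zero-point energy. Here the calculation finds a 19.6 kcal/mol barrier above the separated molecules, in electronic energy with zero-point energy at ωB97M-V/def2-TZVP//B3LYP-D3(BJ)/def2-SVP in the gas phase. Enthalpy is the next kind to test. The enthalpy of activation is the enthalpy difference between the transition state and its starting point at a given temperature. The saddle point then presents a 19.0 kcal/mol barrier above the separated molecules, in enthalpy at ωB97M-V/def2-TZVP//B3LYP-D3(BJ)/def2-SVP in the gas phase.

What happens in free energy? The same saddle point carries a 32.2 kcal/mol barrier above the separated molecules, in free energy (harmonic, 1 atm) at ωB97M-V/def2-TZVP//B3LYP-D3(BJ)/def2-SVP in the gas phase. Does the treatment of the low modes matter? Handled the other way, they give a 33.4 kcal/mol barrier above the separated molecules, in free energy (low modes after Grimme, 1 atm) at ωB97M-V/def2-TZVP//B3LYP-D3(BJ)/def2-SVP in the gas phase. And the standard state? The harmonic treatment yields a 30.3 kcal/mol barrier above the separated molecules, in free energy (harmonic, 1 M) at ωB97M-V/def2-TZVP//B3LYP-D3(BJ)/def2-SVP in the gas phase. The low-mode treatment yields a 31.5 kcal/mol barrier above the separated molecules, in free energy (low modes after Grimme, 1 M) at ωB97M-V/def2-TZVP//B3LYP-D3(BJ)/def2-SVP in the gas phase.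

One assumption remains open: the starting point. Two partners can begin apart, or from the complex that they form. From that complex, the step has a 23.9 kcal/mol barrier above the complex of the two partners, in electronic energy at ωB97M-V/def2-TZVP//B3LYP-D3(BJ)/def2-SVP in the gas phase. Its free-energy counterpart is a 27.6 kcal/mol barrier above the complex of the two partners, in free energy (harmonic, 1 M) at ωB97M-V/def2-TZVP//B3LYP-D3(BJ)/def2-SVP in the gas phase. How far apart do the two zeros lie? Counted from the complex of the two partners the barrier in electronic energy at B3LYP-D3(BJ)/def2-SVP in the gas phase is 7.0 kcal/mol higher than counted from the separated molecules. Keep basis-set superposition in mind: with a double-zeta basis, partners that sit close use each other's basis functions, so the complex and the saddle point both come out a few kcal/mol too low relative to the separated molecules.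

Where does the step lead? The path ends with a -24.5 kcal/mol reaction energy between the minima at the two ends of the path, in electronic energy at ωB97M-V/def2-TZVP//B3LYP-D3(BJ)/def2-SVP in the gas phase. The calculation also reports a -21.0 kcal/mol reaction energy between the minima at the two ends of the path, in electronic energy at B3LYP-D3(BJ)/def2-SVP in the gas phase.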